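Take the bonds to be made and broken in `C[C:4]([CH3:9])=[C:6](c1ncco1)[CH:3]=[O:5]>>C[C:4](=[CH2:9])/[C:6](c1ncco1)=[CH:3]\[OH:5]`: H9-O5 forms and H9-C9 breaks. The step drawn here, read from left to right, is a [1,5] sigmatropic shift of hydrogen from a methyl group, cis to the carbonyl group, to the oxygen of an enone or enal, giving a dienol. What is the reactant? It is `C[C:4]([CH3:9])=[C:6]([CH:3]=[O:5])c1ncco1`, an enal: C3 is the aldehyde carbon, double-bonded to O5 and bearing its own hydrogen. Where does C3 sit? You find it on C6, which also carries an oxazole ring, attached through the ring carbon between that ring's nitrogen and oxygen. That ring is five-membered. C6 is double-bonded to C4, and C4 bears two methyl groups: C9, which supplies H9, and one unlabelled carbon. What happens along the chain from C9 to O5? C9-C4 rises to a double bond, C4-C6 drops to a single bond, C6-C3 rises to a double bond, and C3-O5 drops to a single bond. And what do you end up with? The product, `[CH2:9]=[C:4](C)/[C:6](=[CH:3]\[OH:5])c1ncco1`, is a dienol: C9 is now a methylene end, and O5 is a hydroxyl oxygen on C3. On geometries from B3LYP-D3(BJ)/def2-SVP throughout: electronic energies in the gas phase, with barriers from the reactant at its lowest located minimum. Between B3LYP/def2-SVP and B3LYP-D3(BJ)/def2-SVP this step's barrier moves by -0.2 kcal/mol: from 24.0 kcal/mol to 23.8 kcal/mol. The moves of 225 steps computed alike in its class have the median -0.3 kcal/mol; eight of ten are found in the span from -0.6 kcal/mol to +0.2 kcal/mol: this step lies inside that span. Little comes from the class's median move, -0.3 kcal/mol, so look to the allowance; the barrier at B3LYP-D3(BJ)/def2-SVP of a next step computed alike is estimated by its barrier at B3LYP/def2-SVP with the class's median added, give or take 0.5 kcal/mol: it held in eight of ten or more of these steps. Before anything is added, this step's two barriers stand 0.2 kcal/mol apart; the class's median added gives a sum of 23.7 kcal/mol, 0.1 kcal/mol away: within the allowance. The 225 steps counted include this step.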